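Start with what sits on the reacting atoms in this reaction: `CC(=O)/[CH:5]=[N+:3](/C)[O-:9].C[C:7]#[C:8]CC#N>>CC(=O)[C@H:5]1[N:3](C)[O:9][C:8](CC#N)=[C:7]1C`. On the left you have C5, a carbon that carries an acetyl group and one hydrogen and is double-bonded to N3. N3 bears a methyl group and a formal positive charge, and its other neighbour, O9, bears a formal negative charge. In the second molecule, C7 and C8 are the two ends of a triple bond. C7 carries a methyl group, and C8 carries a methylene group that leads on to the cyano group.

As drawn, from left to right, this step is a 1,3-dipolar cycloaddition of a nitrone to an alkyne.

Now read the right-hand side, and you find C5, N3, O9, C8 and C7 joined in a five-membered ring. Two bonds form, C5-C7 and O9-C8. C5-N3 drops to a single bond. C7-C8, triple on the left, stands as a double bond on the right. N3 and O9 carry no formal charge there, and C5 keeps its acetyl group and its hydrogen. The methyl group stays on C7, and the methylene group with its cyano group stays on C8.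

From here on you need two conventions: here the level is B3LYP-D3(BJ)/def2-SVP in the gas phase, energies are told in electronic energy and a barrier is measured from the complex of the two partners, save where something else is named, and bond orders are Wiberg bond orders in the IAO basis.

Where on the path does the transition state lie? The transition state comes at 44% of the stretch of the path in which the bonds change. How high does it stand? The climb comes out as a 19.4 kcal/mol barrier at B3LYP-D3(BJ)/def2-SVP in the gas phase, in electronic energy, above the complex of the two partners. Beside it stands a 20.6 kcal/mol barrier at ωB97M-V/def2-TZVP//B3LYP-D3(BJ)/def2-SVP in the gas phase, in electronic energy, above the complex of the two partners.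

How far have the two new bonds come at the transition state? The two forming bonds have made 33% of their change in bond order at the transition state, on average: by that measure (under 40% early, over 60% late) it is early; where it lies on the way, in per cent of the stretch, is another measure. And which of the two has come further there? O9-C8 and C5-C7 are about equally far along at the transition state.

Keep your eye on C5-C7 and O9-C8 as you walk along the path: the point at 50% of the stretch of the path in which the bonds change has an electronic energy at B3LYP-D3(BJ)/def2-SVP in the gas phase of 18.9 kcal/mol above the complex of the two partners, with 2.16 Å for C5-C7 (bond order 0.39), 1.96 Å for O9-C8 (0.43). Do you see these two bonds change together, or one after the other? Along the path C5-C7 and O9-C8 change together.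

Then look at C5-C7 and O9-C8 once more: the point at 99% of the stretch of the path in which the bonds change has an electronic energy at B3LYP-D3(BJ)/def2-SVP in the gas phase of 23.3 kcal/mol below the complex of the two partners, with 1.59 Å for C5-C7 (bond order 0.92), 1.42 Å for O9-C8 (0.98). From the point at 99% of that stretch the energy has 11.5 kcal/mol yet to fall to the minimum at the product end of the path. The calculation gives a -34.8 kcal/mol reaction energy at B3LYP-D3(BJ)/def2-SVP in the gas phase, in electronic energy, between the minima at the two ends of the path for the step.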